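On seeing the structures, the forecaster thought of a four-centre exchange that would have to build two small rings at once. What do the drawings themselves say? The reactant `C[N:4]1C[C:8](O)=[CH:7]O[C:6]1=O` is a six-membered ring in which N4 is bonded to the carbonyl carbon C6, and C7 is joined to C8 by a double bond. C8 carries a hydroxyl group. In the product `C[N:4]1C[C@@:8]1(O)[C@H:7]1O[C:6]1=O` there are two three-membered rings. The N4-C6 bond breaks. The N4-C8 bond forms and closes one small ring, which holds the nitrogen. The C6-C7 bond forms and closes the other small ring, which holds the ring oxygen and the carbonyl carbon. The C8-C7 bond drops to a single bond. The four reacting atoms make a ring of four in the transition state.

The forecaster reasoned that the nitrogen would give up its conjugation with the carbonyl group on leaving C6. It reasoned that C7 would have to attack a carbonyl carbon of limited electrophilicity. The forecaster judged the product, with its two small rings, to be much less stable than the reactant. The forecaster concluded that the transition state should therefore look like the product. It expected the new carbon-carbon contact to be fairly short already, and it expected the nitrogen-carbon bond to be stretched but not yet cleaved. The barrier was expected to stand well above that of ordinary thermal rearrangements.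

What has to be known to test this? The geometry of the saddle point comes before anything else. The calculation gives 1.53 Å for C6-C7 and 1.84 Å for N4-C8 and 1.72 Å for N4-C6 at the transition state. What are the reference values for these distances? The calculation gives C6-C7 at 1.46 Å at the product end of the path and N4-C8 at 1.44 Å. For the bond that is given up it gives N4-C6 at 1.37 Å at the reactant end of the path.

Distances alone leave open how far each bond has gone. A word on definitions is needed here: charges are IAO charges and bond orders are Wiberg bond orders in the IAO basis, at B3LYP-D3(BJ)/def2-SVP. On that scale, C6-C7 stands at 82% of its change in bond order at the transition state. Next, N4-C8 stands at 52% of its change in bond order, and N4-C6 stands at 49% of its change in bond order. Across the set, the three forming and breaking bonds have made 61% of their change in bond order on average. Which bond moves when? Along the path C6-C7 changes before N4-C8, and along the path N4-C8 and N4-C6 change together. Is there a resting point on the way? The path has a single stage.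

How high is the climb, and where does the path end? The convention has to be fixed: the level is ωB97M-V/def2-TZVP//B3LYP-D3(BJ)/def2-SVP in the gas phase and the energies are given in electronic energy, unless something else is named; a barrier is counted from the minimum at the reactant end of the path. The calculation gives a barrier of 89.8 kcal/mol in electronic energy above the minimum at the reactant end of the path at ωB97M-V/def2-TZVP//B3LYP-D3(BJ)/def2-SVP in the gas phase. For the two ends of the path it gives a reaction energy of 50.7 kcal/mol in electronic energy between the minima at the two ends of the path at ωB97M-V/def2-TZVP//B3LYP-D3(BJ)/def2-SVP in the gas phase. Does the choice of functional shift the height? On this one geometry the barrier in electronic energy above the minimum at the reactant end of the path in the gas phase comes to 93.0 kcal/mol at B3LYP-D3(BJ)/def2-SVP, 91.0 kcal/mol at M06-2X/def2-TZVP and 89.8 kcal/mol at ωB97M-V/def2-TZVP.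

Now each item can be taken in turn. On the position of the saddle point: the blind forecast that the transition state would be late holds: the transition state is late. On the carbon-carbon distance: the blind forecast of 2.05 Å for C6-C7 at the transition state came out 0.52 Å too long. On the nitrogen-carbon distance: the forecast of 1.95 Å for N4-C6 came out 0.23 Å too long. On the height of the climb: the blind forecast of 72.0 kcal/mol for the barrier in electronic energy above the minimum at the reactant end of the path at ωB97M-V/def2-TZVP//B3LYP-D3(BJ)/def2-SVP in the gas phase came out 17.8 kcal/mol too low.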